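In `N#C[C:3]#[N+:2][O-:8]` the carbon C3 carries a cyano group and is joined through the positively charged N2 to the negatively charged O8. In `O=C1CC[CH:7]=[C:1]1Br` the double bond C1-C7 lies in a ring of five atoms; C1 bears the bromine atom and sits next to the ketone carbon, while C7 bears a hydrogen atom and a methylene neighbour. The product `N#C[C:3]1=[N:2][O:8][C@@H:7]2CCC(=O)[C@:1]12Br` shows what has to happen. C3-C1 forms and O8-C7 forms, the triple bond C3-N2 drops to a double bond, and C1-C7 drops to a single bond. At the transition state the reacting atoms form a ring of five atoms.

The forecaster reasoned that the cyano group leaves the three-atom partner poor in electrons. It reasoned that ketone and bromine do the same to the alkene, so the orbital match of the two should be mediocre. A fully substituted carbon arising at C1 was expected to push the barrier up further. For the reaction energy the forecaster argued that two pi bonds traded for two sigma bonds should release much energy. It thought that the fused bicycle and the lost conjugation of the enone would take some of this back.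

A convention comes ahead of any energy: barriers are counted from the separated molecules; unless something else is named they are given in electronic energy, in the gas phase, at ωB97M-V/def2-TZVP//B3LYP-D3(BJ)/def2-SVP. For the saddle point the calculation finds a barrier of 15.0 kcal/mol in electronic energy above the separated molecules at ωB97M-V/def2-TZVP//B3LYP-D3(BJ)/def2-SVP in the gas phase. The blind forecast of 15.0 kcal/mol for the barrier in electronic energy above the separated molecules at ωB97M-V/def2-TZVP//B3LYP-D3(BJ)/def2-SVP in the gas phase came out exactly right, which counts as a hit. On the energy balance of the whole step, the blind forecast of -38.0 kcal/mol for the reaction energy in electronic energy between the separate, relaxed molecules of the two sides at ωB97M-V/def2-TZVP//B3LYP-D3(BJ)/def2-SVP in the gas phase came out 6.9 kcal/mol too high.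

The same saddle point carries other numbers. With vibrations included, going from electronic energy to electronic energy with zero-point energy at B3LYP-D3(BJ)/def2-SVP in the gas phase moves the barrier, counted from the separated molecules, by 0.0 kcal/mol, which counts as about the same. One kind of energy further, going from electronic energy to enthalpy at B3LYP-D3(BJ)/def2-SVP in the gas phase moves the barrier, counted from the separated molecules, by 0.4 kcal/mol, which counts as about the same. For the free energy, going from electronic energy to free energy (harmonic, 1 atm) at B3LYP-D3(BJ)/def2-SVP in the gas phase raises the barrier, counted from the separated molecules, by 11.6 kcal/mol. Damping the low modes changes the correction: going from electronic energy to free energy (low modes after Grimme, 1 atm) at B3LYP-D3(BJ)/def2-SVP in the gas phase raises the barrier, counted from the separated molecules, by 12.1 kcal/mol. The standard state of a free energy for dissolved species is a fixed concentration of one mole per litre for each species, in place of a fixed gas pressure. In that standard state the calculation yields a barrier of 24.7 kcal/mol in free energy (harmonic, 1 M) above the separated molecules at ωB97M-V/def2-TZVP//B3LYP-D3(BJ)/def2-SVP in the gas phase.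

The remaining choice is the starting point of the count. The two partners can form a complex, and from it the climb comes out as a barrier of 20.9 kcal/mol in electronic energy above the complex of the two partners at ωB97M-V/def2-TZVP//B3LYP-D3(BJ)/def2-SVP in the gas phase. In free energy the complex leads to a barrier of 23.6 kcal/mol in free energy (harmonic, 1 M) above the complex of the two partners at ωB97M-V/def2-TZVP//B3LYP-D3(BJ)/def2-SVP in the gas phase. At the level of the geometries, counted from the complex of the two partners the barrier in electronic energy at B3LYP-D3(BJ)/def2-SVP in the gas phase is 7.4 kcal/mol higher than counted from the separated molecules. The depth of the complex is no sharp number here: in a double-zeta basis close partners borrow each other's basis functions, and that lowers both the complex and the transition state by a few kcal/mol against the separated molecules.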